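In `C[C:5](=[CH2:6])[CH3:9].C/[N:7]=[CH:1]/N>>C[NH:7][CH:1](N)[CH2:6][C:5](C)=[CH2:9]`, an amino group sits on the imine carbon C1 and a methyl group on the imine nitrogen N7, while the alkene carbon C5 bears a methyl group, the methylene end C6 and the reacting methyl carbon C9. A class means here the same pattern of bonds that form, break or change their order, between the same elements; its members are steps of two public data sets, computed anew. The left-hand molecule is isobutene, `[CH2:6]=[C:5](C)[CH3:9]`: C5 is its central alkene carbon, C6 its methylene end, and C9 one of its two methyl carbons, holding the hydrogen atom H9 and two further hydrogens. The right-hand molecule, `C/[N:7]=[CH:1]/N`, is a formamidine with a methyl group on its imine nitrogen. C1 carries one hydrogen besides the amino group and is double-bonded to N7, which carries no hydrogen as drawn. Two bonds form in this step and one breaks. C1-C6 forms between the imine carbon and the methylene end of the alkene, a new carbon-carbon bond. N7-H9 forms and C9-H9 breaks, with H9 passing from carbon to nitrogen. Three bonds change order in the same step: C5-C6 drops to a single bond, C9-C5 rises to a double bond, and C1-N7 drops to a single bond. The amino group and the methyl groups on C5 and N7 take no part in these bond changes as drawn. At the saddle point the reacting atoms C1, C6, C5, C9, H9 and N7 form a ring of six atoms. In the product, `[CH2:9]=[C:5](C)[CH2:6][CH:1](N)[NH:7]C`, C1 bears one hydrogen, the amino group, N7 and the new methylene carbon C6; N7 now bears the former H9 and its methyl group; C5 bears its methyl group, C6 and a terminal double bond to C9. On geometries from B3LYP-D3(BJ)/def2-SVP throughout: electronic energies in the gas phase, with barriers from the separated molecules. Between B3LYP/def2-SVP and B3LYP-D3(BJ)/def2-SVP this step's barrier moves by -8.7 kcal/mol: from 36.9 kcal/mol to 28.2 kcal/mol. The class's own record, 52 steps computed alike: a median move of -6.9 kcal/mol, eight of ten from -8.7 kcal/mol to -5.7 kcal/mol: this step lies at the lower edge of that span. In eight of ten or more of these steps the class's median, added to the barrier at B3LYP/def2-SVP, gave the barrier at B3LYP-D3(BJ)/def2-SVP to within 1.8 kcal/mol: on a next step of the class computed alike allow for that much. On this step itself 36.9 kcal/mol with the median added gives 30.0 kcal/mol, 1.8 kcal/mol from the 28.2 kcal/mol at B3LYP-D3(BJ)/def2-SVP: within that allowance; taken as it is, the barrier at B3LYP/def2-SVP misses that at B3LYP-D3(BJ)/def2-SVP by 8.7 kcal/mol; this step is itself among the 52 steps counted.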